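The methyl member is drawn as `C[N+:5](=[CH2:9])[B-:7](F)(F)[CH2:2]/[CH:1]=[CH:3]/C>>C[N:5]([CH2:9][C@@H:3](C)[CH:1]=[CH2:2])[B:7](F)F`, and the cyclopropyl member as `C/[CH:3]=[CH:1]/[CH2:2][B-:7](F)(F)[N+:5](C1CC1)=[CH2:9]>>C[C@H:3]([CH2:9][N:5](C1CC1)[B:7](F)F)[CH:1]=[CH2:2]`. One class holds both reactions shown: taken from left to right as drawn, either one is a transfer of the allyl group from boron to the imine carbon within the adduct of an allylborane with an imine, over a ring of six, giving an aminoborane. Apart from one group, both reactions are drawn alike, and the same atom labels serve for both. The left-hand side is a single molecule. B7 carries two fluorine atoms, a formal negative charge and a four-carbon chain bound through C2, and it is bonded to N5, which carries a formal positive charge and a double bond to the methylene carbon C9. Along the chain, C2 is joined to C1, and C1 is double-bonded to C3, which bears a methyl group. The right-hand side is also a single molecule, and it has no formal charges. Here B7 has three bonds, and C3 is a stereocentre joined to C9. The bond C3-C9 is new, and C2-B7 is gone. C1-C2 rises to a double bond, while C3-C1 and N5-C9 each drop to a single bond. The one group changed is the group on N5: methyl in the methyl member, cyclopropyl in the cyclopropyl member. On each side this group sits on N5, an atom whose bond to C9 changes, and N5 stands next to both C9 and B7. Structures are not part of the comparison: reactants and products are those optimised at B3LYP-D3(BJ)/def2-SVP for both levels; a difference of 1.0 kcal/mol or less is too close to call; above that, the lower reaction energy is the more negative or less positive one; the four reaction energies are electronic energies, computed for the gas phase; either member's reaction energy is a difference between the reactant and the product, each at its lowest located minimum: right-hand side less left-hand side. Taken at B3LYP-D3(BJ)/def2-SVP, the reaction energy is -22.2 kcal/mol in the methyl member's case and -23.2 kcal/mol in the cyclopropyl member's, 1.0 kcal/mol from each other: no lower member is named. At ωB97M-V/def2-TZVP, -24.2 kcal/mol is computed as the reaction energy of the methyl member, -25.7 kcal/mol as that of the cyclopropyl member; the difference comes to 1.5 kcal/mol, and the lower value belongs to the cyclopropyl member. Run the cyclopropyl member's reaction forwards and the methyl member's backwards, on paper: the energy of that exchange is the cyclopropyl member's reaction energy less the methyl member's. The shifts from B3LYP-D3(BJ)/def2-SVP to ωB97M-V/def2-TZVP are -2.0 kcal/mol (the methyl member) and -2.5 kcal/mol (the cyclopropyl member); the difference reads -1.0 kcal/mol at B3LYP-D3(BJ)/def2-SVP and -1.5 kcal/mol at ωB97M-V/def2-TZVP and so changes by 0.5 kcal/mol. For this class the count runs over 182 pairs, which draw on 134 reactions: the median shift of a reaction energy is 0.6 kcal/mol in size, the median change of a difference 0.6 kcal/mol; eight in ten differences change by 1.0 kcal/mol or less; ranking is possible at B3LYP-D3(BJ)/def2-SVP for 102 pairs: at ωB97M-V/def2-TZVP the ranking comes out the same in 89, opposite in none, too close to call in 13; the pairs counted for the class include this pair. Given a further pair from this class, the difference at B3LYP-D3(BJ)/def2-SVP serves as the estimate at ωB97M-V/def2-TZVP, to within 1.0 kcal/mol eight times out of ten; the ranking is kept in 89 of 102 ranked pairs; single reaction energies are shifted no more than differences in this class: 0.6 kcal/mol against 0.6 kcal/mol in the median; whether either level is right in itself, these counts do not say. Carried over unchanged, this pair's difference would be off by 0.5 kcal/mol, within the 1.0 kcal/mol allowed; at B3LYP-D3(BJ)/def2-SVP no lower member can be named, while at ωB97M-V/def2-TZVP the cyclopropyl member lies lower.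

How often such an estimate holds was counted on some computed cases of the class; for further cases it may hold less often.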